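Start with what sits on the reacting atoms in `CCC[C:8]#[N+:5][CH2-:1].CN(C)[C:3]#[N:9]>>CCC[C:8]1=[N:5][CH2:1][N:9]=[C:3]1N(C)C`. What does C8 carry? A propyl chain. And next to it? N5, with a formal positive charge, triple-bonded to C8 and single-bonded to C1, a methylene end with a formal negative charge. In the other molecule, C3 carries a dimethylamino group, and N9 is the terminal atom of the cyano group.

Now compare the two sides of the arrow, and you can see what has to happen. Two bonds must form, C8-C3 and C1-N9. C3-N9, a triple bond on the left, stands as a double bond on the right, and so does N5-C8. The product holds a five-membered ring, with the propyl chain and the dimethylamino group on neighbouring ring carbons.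

As drawn, from left to right, this step is a 1,3-dipolar cycloaddition of a nitrile ylide to a cyano group.

The saddle point and the minima on both sides were optimised at B3LYP-D3(BJ)/def2-SVP, in the gas phase. Every other level you meet here is a single point on those structures. So what is open? How high is the barrier, what is the reaction energy, and by how much do these numbers differ from level to level?

Here is the convention for what follows: energies are given in electronic energy at B3LYP-D3(BJ)/def2-SVP in the gas phase and a barrier is counted from the separated molecules, unless something else is named. The geometry's own level gives a barrier of 6.0 kcal/mol above the separated molecules, in electronic energy at B3LYP-D3(BJ)/def2-SVP in the gas phase. For the two sides of the arrow, the calculation has a reaction energy of -68.7 kcal/mol between the separate, relaxed molecules of the two sides, in electronic energy at B3LYP-D3(BJ)/def2-SVP in the gas phase.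

Take another basis set next, with B3LYP-D3(BJ)/6-31G(d). What do you get for the barrier? On those same geometries you get a barrier of 4.0 kcal/mol above the separated molecules, in electronic energy at B3LYP-D3(BJ)/6-31G(d)//B3LYP-D3(BJ)/def2-SVP in the gas phase. The reaction side of the ledger shows a reaction energy of -71.5 kcal/mol between the separate, relaxed molecules of the two sides, in electronic energy at B3LYP-D3(BJ)/6-31G(d)//B3LYP-D3(BJ)/def2-SVP in the gas phase. And the shift? From B3LYP-D3(BJ)/def2-SVP to B3LYP-D3(BJ)/6-31G(d)//B3LYP-D3(BJ)/def2-SVP the barrier, counted from the separated molecules, falls by 2.0 kcal/mol; both barriers are in electronic energy in the gas phase.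

Now take another functional, with ωB97X-D/def2-SVP. Here you find a barrier of 8.0 kcal/mol above the separated molecules, in electronic energy at ωB97X-D/def2-SVP//B3LYP-D3(BJ)/def2-SVP in the gas phase. The two sides of the arrow are separated by a reaction energy of -76.6 kcal/mol between the separate, relaxed molecules of the two sides, in electronic energy at ωB97X-D/def2-SVP//B3LYP-D3(BJ)/def2-SVP in the gas phase. What is the shift this time? From B3LYP-D3(BJ)/def2-SVP to ωB97X-D/def2-SVP//B3LYP-D3(BJ)/def2-SVP the barrier, counted from the separated molecules, rises by 2.0 kcal/mol; both barriers are in electronic energy in the gas phase.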